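Take the structures as drawn, `CC[C:1](=[O:7])/[C:5](C1CC1)=[C:6](/C)[O:4][C:9](C)=O>>CC/[C:1]([O:7][C:9](C)=O)=[C:5](\C1CC1)[C:6](C)=[O:4]`, and look at what sits on the reacting atoms. C1 carries an ethyl group and is double-bonded to O7. Its neighbour C5 carries a cyclopropyl group. C6 carries a methyl group and O4, and O4 holds the acetyl group through its carbonyl carbon C9. The step drawn here, read from left to right, is a 1,5-shift of an acyl group between the two oxygens of an enol ester of a 1,3-dicarbonyl compound.

What has to change? O7-C9 forms and O4-C9 breaks. C1-C5 rises to a double bond and C6-O4 rises to a double bond, while O7-C1 drops to a single bond and C5-C6 drops to a single bond.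

What would you expect from the structures alone? The forecaster reasoned that a ketone oxygen would attack an ester carbonyl poorly. It reasoned that forcing C9 toward a tetrahedral geometry with two partial bonds to oxygen would cost energy. The conjugation through C1, C5 and C6 should help, with support expected from the cyclopropyl group on C5. The forecaster judged that the uncatalysed shift in the gas phase would be slow. The forecaster reasoned that a ketone would be better off with the larger alkyl group. It reasoned that moving the carbonyl from the ethyl-bearing carbon to the methyl-bearing carbon should cost energy.

So how high is the climb? Barriers are counted from the reactant at its lowest located minimum; unless something else is named they are given in electronic energy, in the gas phase, at ωB97M-V/def2-TZVP//B3LYP-D3(BJ)/def2-SVP. The calculation gives a barrier in electronic energy above the reactant at its lowest located minimum at ωB97M-V/def2-TZVP//B3LYP-D3(BJ)/def2-SVP in the gas phase that comes to 14.2 kcal/mol. The blind forecast of 31.0 kcal/mol for the barrier in electronic energy above the reactant at its lowest located minimum at ωB97M-V/def2-TZVP//B3LYP-D3(BJ)/def2-SVP in the gas phase was 16.8 kcal/mol too high.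

Now you can walk through the kinds of energy. Zero-point energy brings you to a barrier in electronic energy with zero-point energy above the reactant at its lowest located minimum at ωB97M-V/def2-TZVP//B3LYP-D3(BJ)/def2-SVP in the gas phase that comes to 13.7 kcal/mol.

What is the enthalpy of activation? It is the heat content of the saddle point minus that of the reactant, with vibrational and thermal terms included.

For enthalpy you find a barrier in enthalpy above the reactant at its lowest located minimum at ωB97M-V/def2-TZVP//B3LYP-D3(BJ)/def2-SVP in the gas phase that comes to 13.2 kcal/mol. Next comes a barrier in free energy (harmonic, 1 atm) above the reactant at its lowest located minimum at ωB97M-V/def2-TZVP//B3LYP-D3(BJ)/def2-SVP in the gas phase that comes to 14.7 kcal/mol. The treatment of low modes brings a barrier in free energy (low modes after Grimme, 1 atm) above the reactant at its lowest located minimum at ωB97M-V/def2-TZVP//B3LYP-D3(BJ)/def2-SVP in the gas phase that comes to 14.4 kcal/mol. The standard state comes in with a barrier in free energy (harmonic, 1 M) above the reactant at its lowest located minimum at ωB97M-V/def2-TZVP//B3LYP-D3(BJ)/def2-SVP in the gas phase that comes to 14.7 kcal/mol. The last variant is a barrier in free energy (low modes after Grimme, 1 M) above the reactant at its lowest located minimum at ωB97M-V/def2-TZVP//B3LYP-D3(BJ)/def2-SVP in the gas phase that comes to 14.4 kcal/mol.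

What about the method? Keeping the structures of the saddle point and of the minima on both sides as B3LYP-D3(BJ)/def2-SVP gave them, the barrier in electronic energy above the reactant at its lowest located minimum in the gas phase is 12.4 kcal/mol at B3LYP-D3(BJ)/def2-SVP, 12.6 kcal/mol at B3LYP-D3(BJ)/def2-TZVP, 11.7 kcal/mol at PBE0-D3(BJ)/def2-TZVP, 14.6 kcal/mol at ωB97X-D/def2-SVP and 14.2 kcal/mol at ωB97M-V/def2-TZVP. Set each against the level of the geometry. In electronic energy in the gas phase, the change from B3LYP-D3(BJ)/def2-SVP to B3LYP-D3(BJ)/def2-TZVP//B3LYP-D3(BJ)/def2-SVP moves the barrier, counted from the reactant at its lowest located minimum, by 0.2 kcal/mol, which counts as about the same. In electronic energy in the gas phase, the change from B3LYP-D3(BJ)/def2-SVP to PBE0-D3(BJ)/def2-TZVP//B3LYP-D3(BJ)/def2-SVP moves the barrier, counted from the reactant at its lowest located minimum, by 0.7 kcal/mol, which counts as about the same. In electronic energy in the gas phase, the change from B3LYP-D3(BJ)/def2-SVP to ωB97X-D/def2-SVP//B3LYP-D3(BJ)/def2-SVP raises the barrier, counted from the reactant at its lowest located minimum, by 2.2 kcal/mol.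

And a continuum around the molecule? Going from the gas phase to a conductor-like polarizable continuum model of acetonitrile at B3LYP-D3(BJ)/def2-SVP, in electronic energy, moves the barrier, counted from the reactant at its lowest located minimum, by 0.0 kcal/mol, which counts as about the same. Going from the gas phase to the SMD (solvation model based on density) continuum model of acetonitrile at B3LYP-D3(BJ)/def2-SVP, in electronic energy, moves the barrier, counted from the reactant at its lowest located minimum, by 0.4 kcal/mol, which counts as about the same. Going from the gas phase to a conductor-like polarizable continuum model of toluene at B3LYP-D3(BJ)/def2-SVP, in electronic energy, moves the barrier, counted from the reactant at its lowest located minimum, by 0.0 kcal/mol, which counts as about the same. Going from the gas phase to the SMD (solvation model based on density) continuum model of toluene at B3LYP-D3(BJ)/def2-SVP, in electronic energy, moves the barrier, counted from the reactant at its lowest located minimum, by 0.3 kcal/mol, which counts as about the same.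

Where does the step lead? The path has a 0.9 kcal/mol reaction energy in electronic energy between the minima at the two ends of the path at ωB97M-V/def2-TZVP//B3LYP-D3(BJ)/def2-SVP in the gas phase. It also has a 1.1 kcal/mol reaction energy in electronic energy between the minima at the two ends of the path at B3LYP-D3(BJ)/def2-SVP in the gas phase. The two sides show a 0.6 kcal/mol reaction energy in electronic energy between the separate, relaxed molecules of the two sides at ωB97M-V/def2-TZVP//B3LYP-D3(BJ)/def2-SVP in the gas phase. The blind forecast of 1.0 kcal/mol for the reaction energy in electronic energy between the separate, relaxed molecules of the two sides at ωB97M-V/def2-TZVP//B3LYP-D3(BJ)/def2-SVP in the gas phase was 0.4 kcal/mol too high, which counts as a hit.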